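I start with the drawing: `C/[CH:8]=[N+:9](/C)[O-:3].CC(C)/[CH:2]=[CH:5]\C>>CC(C)[C@@H:2]1[C@H:8](C)[N:9](C)[O:3][C@@H:5]1C`. C8 carries a methyl group and a hydrogen. N9 carries a methyl group and a positive formal charge, and O3 on it carries the negative one. In the other molecule, C2 carries an isopropyl group and a hydrogen, and C5 carries a methyl group and a hydrogen. As drawn, from left to right, this step is a 1,3-dipolar cycloaddition of a nitrone to an alkene.

Now I name what changes. Two bonds form: C8-C2 and O3-C5. C8-N9 drops to a single bond. C2-C5 drops to a single bond. I walk round the drawn product and count: C2, C8, N9, O3, C5, a ring of five atoms. The isopropyl group stays on C2, and methyl groups stay on C8, N9 and C5.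

Next, the saddle point. There the reacting atoms form a ring of five atoms, and the shape is exo, with the methyl group on the alkene as the reference group. The saddle point and the minima on both sides were optimised at B3LYP-D3(BJ)/def2-SVP. Every other level here is a single point on those geometries.

So I have three questions. How high is the barrier at the geometry's own level? What is the reaction energy there? What do the other levels give for each?

Energies are given in electronic energy at B3LYP-D3(BJ)/def2-SVP in the gas phase and a barrier is counted from the separated molecules, unless something else is named. I begin at the geometry's own level, and the calculation gives an 11.6 kcal/mol barrier at B3LYP-D3(BJ)/def2-SVP in the gas phase, in electronic energy, above the separated molecules. For the whole step, it finds a reaction energy of -26.4 kcal/mol at B3LYP-D3(BJ)/def2-SVP in the gas phase, in electronic energy, between the separate, relaxed molecules of the two sides.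

I take the levels by name now, and PBE0-D3(BJ)/def2-TZVP is the next one. This single point yields a 15.6 kcal/mol barrier at PBE0-D3(BJ)/def2-TZVP//B3LYP-D3(BJ)/def2-SVP in the gas phase, in electronic energy, above the separated molecules. For the whole step, it yields a reaction energy of -27.2 kcal/mol at PBE0-D3(BJ)/def2-TZVP//B3LYP-D3(BJ)/def2-SVP in the gas phase, in electronic energy, between the separate, relaxed molecules of the two sides. I want the shift in the barrier. From B3LYP-D3(BJ)/def2-SVP to PBE0-D3(BJ)/def2-TZVP//B3LYP-D3(BJ)/def2-SVP the barrier, counted from the separated molecules, rises by 4.0 kcal/mol; both barriers are in electronic energy in the gas phase.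

That leaves ωB97X-D/def2-SVP. Here the computed value is a 13.8 kcal/mol barrier at ωB97X-D/def2-SVP//B3LYP-D3(BJ)/def2-SVP in the gas phase, in electronic energy, above the separated molecules. The whole step comes out with a reaction energy of -33.7 kcal/mol at ωB97X-D/def2-SVP//B3LYP-D3(BJ)/def2-SVP in the gas phase, in electronic energy, between the separate, relaxed molecules of the two sides. One shift remains. From B3LYP-D3(BJ)/def2-SVP to ωB97X-D/def2-SVP//B3LYP-D3(BJ)/def2-SVP the barrier, counted from the separated molecules, rises by 2.2 kcal/mol; both barriers are in electronic energy in the gas phase.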